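Start with the two drawings. One reaction is `C/[N+:3]([O-:7])=[CH:6]/c1cccs1.COB(OC)[C:4]#[CH:5]>>COB(OC)[C:4]1=[CH:5][C@H:6](c2cccs2)[N:3](C)[O:7]1`. The other is `C=C/[CH:6]=[N+:3](/C)[O-:7].COB(OC)[C:4]#[CH:5]>>C=C[C@@H:6]1[N:3](C)[O:7][C:4](B(OC)OC)=[CH:5]1`.

In both, N3 carries a methyl group and is joined to O7, and C6 is the carbon double-bonded to N3. The other partner is the same alkyne in both, with a hydrogen on C5 and a boron bearing two methoxy groups on C4. Only the group on C6 differs: a 2-thienyl ring in one member, a vinyl group in the other. The bonds C6-C5 and O7-C4 form, and a ring of five atoms closes through C4, C5, C6, N3 and O7. The changed group stands directly on an atom of that new ring, at one end of a forming bond.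

What should that change do to the barrier? The forecaster reasoned that both groups would conjugate with the double bond between C6 and N3 and help the new C6-C5 bond. It expected both groups to lose that conjugation as C6 pyramidalized. The forecaster argued that the vinyl group would twist with a smaller penalty than the thienyl ring. The thienyl ring would hamper the approach of C5 to C6 more than the slim vinyl group. The forecaster reasoned that the thienyl ring would bind the alkyne partner more tightly in the complex, and that this deeper start would lengthen the climb. The forecaster concluded that the vinyl member would have the lower barrier, and it judged how wide the gap would be.

The level is ωB97M-V/def2-TZVP//B3LYP-D3(BJ)/def2-SVP in the gas phase, the energies are given in electronic energy and a barrier is counted from the complex of the two partners, unless something else is named. On the direction of the change, the blind forecast that the vinyl member would have the lower barrier holds: the barrier in electronic energy above the complex of the two partners at ωB97M-V/def2-TZVP//B3LYP-D3(BJ)/def2-SVP in the gas phase for the 2-thienyl member, 23.9 kcal/mol, is higher than that for the vinyl member, 21.6 kcal/mol. The blind forecast of 1.5 kcal/mol for the gap by which the vinyl member would lie below the other, both barriers taken in electronic energy above the complex of the two partners at ωB97M-V/def2-TZVP//B3LYP-D3(BJ)/def2-SVP in the gas phase, came out 0.8 kcal/mol too small, which counts as a hit. In the calculation, the barrier in electronic energy above the complex of the two partners at ωB97M-V/def2-TZVP//B3LYP-D3(BJ)/def2-SVP in the gas phase of the vinyl member lies 2.3 kcal/mol below that of the 2-thienyl member.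

What do the two saddle points show? Bond orders are Wiberg bond orders in the IAO basis and charges are IAO charges, at B3LYP-D3(BJ)/def2-SVP. The changed group sits on C6, and the bond to ask about there is C6-C5, with O7-C4 at the other end of the ring. C6-C5 is further along than O7-C4 at the transition state of the 2-thienyl member. At the transition state of the vinyl member, C6-C5 is further along than O7-C4.

Where on the path does each saddle point stand? The transition state is early in both members.

And the lengths of the new bonds, with the charges on the atoms that join? The two members are about the same in the C6-C5 distance, the O7-C4 distance, the charge on C6, the charge on O7, the charge on C5 and the charge on C4, all at the transition state.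

Where does each step end, once the ring has closed? The reaction energy in electronic energy between the minima at the two ends of the path at ωB97M-V/def2-TZVP//B3LYP-D3(BJ)/def2-SVP in the gas phase for the 2-thienyl member, -27.3 kcal/mol, is higher than that for the vinyl member, -30.8 kcal/mol.

One more pair of barriers remains. The 2-thienyl member has a 21.6 kcal/mol barrier in electronic energy above the complex of the two partners at B3LYP-D3(BJ)/def2-SVP in the gas phase for the 2-thienyl member. The vinyl member has a 19.1 kcal/mol barrier in electronic energy above the complex of the two partners at B3LYP-D3(BJ)/def2-SVP in the gas phase for the vinyl member.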